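`O=[C:4]=[CH:7]Cl.Fc1cc(F)cc([CH:2]=[O:6])c1>>O=[C:4]1[C@@H:7](Cl)[C@@H:2](c2cc(F)cc(F)c2)[O:6]1`

`O=[C:4]=[CH:7]Cl.COC(OC)[CH:2]=[O:6]>>COC(OC)[C@@H:2]1[C@H:7](Cl)[C:4](=O)[O:6]1`

The two reactions drawn here belong to one class: read from left to right, each is a [2+2] cycloaddition of a ketene with a carbonyl compound to a beta-lactone.

Between the 3,5-difluorophenyl member and the dimethoxymethyl member one thing changes: the group on C2. In the 3,5-difluorophenyl member that group is a benzene ring joined to C2 through one ring carbon, with fluorine at positions three and five of the ring. In the dimethoxymethyl member it is a saturated carbon that carries one hydrogen and two methoxy groups. Each of these molecules is an aldehyde, with C2 bearing a hydrogen and doubly bonded to O6. The partner in both reactions is chloroketene: its central carbon, C4, is doubly bonded to its own oxygen and to C7, and C7 carries chlorine and hydrogen. Two bonds form, C7-C2 and C4-O6. C7-C4 drops to a single bond, and C2-O6 drops to a single bond. The changed group stands directly on a reacting atom: C2 gains the new bond to C7. Each product is a beta-lactone, a four-membered ring of three carbons and one oxygen. In it, C4 is the carbonyl carbon, bonded to O6 and C7; C7 bears the chlorine; and C2 bears the group that differs.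

A gap is called only where it is larger than 1.0 kcal/mol; the two barriers have the same kind of zero: the separated molecules; the numbers compared are electronic energies in the gas phase; no structure is optimised anew for either level: the geometries are those of B3LYP-D3(BJ)/def2-SVP.

At B3LYP-D3(BJ)/def2-SVP, the 3,5-difluorophenyl member has a barrier of 13.1 kcal/mol and the dimethoxymethyl member one of 14.0 kcal/mol; at 0.9 kcal/mol apart the two are too close to call.

The 3,5-difluorophenyl member's barrier stands at 19.1 kcal/mol and the dimethoxymethyl member's at 17.9 kcal/mol at ωB97M-V/def2-TZVP; the dimethoxymethyl member's is the lower by 1.2 kcal/mol.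

From B3LYP-D3(BJ)/def2-SVP to ωB97M-V/def2-TZVP the 3,5-difluorophenyl member's barrier moves by +6.0 kcal/mol and the dimethoxymethyl member's by +3.9 kcal/mol; with its sign, as the dimethoxymethyl member's barrier less the 3,5-difluorophenyl member's, the gap reads +0.9 kcal/mol and then -1.2 kcal/mol: a move of 2.1 kcal/mol.

Over 461 counted pairs, made of 357 reactions of this class, barriers move by 4.7 kcal/mol in the median, gaps by 0.7 kcal/mol, each taken without its sign; in eight of ten pairs the gap moves by 1.5 kcal/mol at most; 338 of the pairs have a gap that is called at B3LYP-D3(BJ)/def2-SVP: at ωB97M-V/def2-TZVP the order is kept in 306 of these, turned round in 4 and too close to call in 28; this pair is one of those counted.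

With a further pair of the class in view, the gap at B3LYP-D3(BJ)/def2-SVP stands for the gap at ωB97M-V/def2-TZVP, give or take 1.5 kcal/mol in eight cases of ten; a single barrier is another matter: its median move, 4.7 kcal/mol, is at least twice the gap's, 0.7 kcal/mol; these numbers leave aside how near either level comes to the truth.

For this pair the gap's move is 2.1 kcal/mol: beyond the 1.5 kcal/mol that covers eight cases of ten; at B3LYP-D3(BJ)/def2-SVP the two are too close to call; at ωB97M-V/def2-TZVP the dimethoxymethyl member has the lower barrier.

How often such an estimate holds was counted on some computed cases of the class; for further cases it may hold less often.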